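`Fc1ccc([C:6]2=[CH:9][CH2:7]O[CH2:3]2)cc1>>Fc1ccc(-[c:6]2[cH:9][cH:7]o[cH:3]2)cc1.[H][H]`

`Clc1ccccc1[C:6]1=[CH:9][CH2:7]O[CH2:3]1>>Clc1ccccc1-[c:6]1[cH:9][cH:7]o[cH:3]1.[H][H]`

Read from left to right, both reactions drawn here are of one class: each is a loss of dihydrogen from a five-membered ring (a 1,4-elimination across the ring).

The single change between the two structures is the aryl group: the 4-fluorophenyl member has a fluorine on the benzene ring, opposite the carbon that joins it to the five-membered ring, and the 2-chlorophenyl member has a chlorine on the benzene carbon right beside that joining carbon. The rest of the drawing is the same in both, atom labels included. Each starting molecule is a dihydrofuran, a ring of five atoms, one oxygen and four carbons, with one carbon-carbon double bond. C6 is double-bonded to C9, C9 is bonded to C7, C7 to the ring oxygen, the oxygen to C3, and C3 back to C6. C7 and C3 flank the oxygen. The bonds H7-C7 and C3-H3 break, and the new bond H7-H3 forms. In the ring, C9-C6 drops to a single bond, while C7-C9 and C6-C3 each rise to a double bond. The aryl group sits on C6, next to C3 and two bonds from C7. Neither halogen stands on an atom of the five-membered ring. Each member gives a furan that keeps its aryl group on C6, plus one molecule of dihydrogen.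

The two barriers have the same kind of zero: the reactant at its lowest located minimum; all barriers here are electronic energies in the gas phase; at 1.0 kcal/mol or less a gap counts as too close to call; both levels use one set of geometries, optimised at B3LYP-D3(BJ)/def2-SVP.

At B3LYP-D3(BJ)/def2-SVP one finds a barrier of 51.5 kcal/mol for the 4-fluorophenyl member and of 50.4 kcal/mol for the 2-chlorophenyl member; the gap is 1.1 kcal/mol, and the lower barrier is the 2-chlorophenyl member's.

At B3LYP-D3(BJ)/def2-TZVP, the 4-fluorophenyl member has a barrier of 53.0 kcal/mol and the 2-chlorophenyl member one of 52.2 kcal/mol: 0.8 kcal/mol apart, and so too close to call.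

From B3LYP-D3(BJ)/def2-SVP to B3LYP-D3(BJ)/def2-TZVP the 4-fluorophenyl member's barrier moves by +1.5 kcal/mol and the 2-chlorophenyl member's by +1.8 kcal/mol; the gap, the 2-chlorophenyl member's barrier less the 4-fluorophenyl member's, goes from -1.1 kcal/mol to -0.8 kcal/mol: a move of 0.3 kcal/mol.

Taking the counted pairs of the class together, 213 pairs of 178 reactions, the median size of a barrier's move is 0.9 kcal/mol, that of a gap's move 0.1 kcal/mol; 0.2 kcal/mol or less is the move of eight gaps in ten; counted over the 60 pairs whose gap is called at B3LYP-D3(BJ)/def2-SVP: the same order at B3LYP-D3(BJ)/def2-TZVP in 56, the other order in none, too close to call in 4; the count takes in this pair too.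

If a further pair of this class is in question, the gap at B3LYP-D3(BJ)/def2-SVP carries over to B3LYP-D3(BJ)/def2-TZVP as it is, within 0.2 kcal/mol in eight cases of ten; a single barrier is another matter: its median move, 0.9 kcal/mol, is at least twice the gap's, 0.1 kcal/mol; what is counted is what the change of level does to a pair's gap, not the error of either level.

This pair's own move of the gap, 0.3 kcal/mol, lies beyond the 0.2 kcal/mol that covers eight cases of ten; the 2-chlorophenyl member has the lower barrier at B3LYP-D3(BJ)/def2-SVP; at B3LYP-D3(BJ)/def2-TZVP the two are too close to call.

How often such an estimate holds was counted on some computed cases of the class; for further cases it may hold less often.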